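What happens to the barrier of a ring closure when you replace the 3-furyl group on a cationic carbon with a 3,5-difluorophenyl group? Look at the reaction of the 3,5-difluorophenyl member as drawn: `Fc1cc(F)cc([C+]([CH:7]=[CH2:9])[CH:6]=[CH2:5])c1>>Fc1cc(F)cc(C2=[CH:6][CH2:5][CH2:9][CH+:7]2)c1`. The 3-furyl member starts from `C=C[C+](C=C)c1ccoc1`, and that one group is the whole change.

Read the drawing with me. What must happen? The charged carbon carries two arms, one running from C6 to C5, the other from C7 to C9. The two arm ends join, and C9-C5 forms. C9-C7 drops to a single bond, and C6-C5 drops to a single bond. In the product the formal charge stands on C7, and C6 carries a double bond to the carbon that held the charge at the start. Count the atoms of the new ring in the product and you reach five.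

Where is the group we changed? It hangs on the carbon between C6 and C7. It stands on neither end of the new bond, at a remove from both. Keep some questions in mind. What does the swap do to the barrier? Does the new bond look different at the transition state? Where does each member end up?

Take the barrier now. Here the level is ωB97M-V/def2-TZVP//B3LYP-D3(BJ)/def2-SVP in the gas phase, energies are told in electronic energy and a barrier is measured from the reactant at its lowest located minimum, save where something else is named. For the swap itself, from the 3-furyl member to the 3,5-difluorophenyl member the barrier in electronic energy above the reactant at its lowest located minimum at ωB97M-V/def2-TZVP//B3LYP-D3(BJ)/def2-SVP in the gas phase goes down by 5.0 kcal/mol, from 14.3 kcal/mol to 9.3 kcal/mol.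

Now turn to the two transition states, and judge for yourself what you see. By bond order is meant the Wiberg bond order in the IAO basis, by charge the IAO charge, at B3LYP-D3(BJ)/def2-SVP. Begin with the one bond that forms: the calculation has a C9-C5 distance of 2.14 Å at the transition state of the 3,5-difluorophenyl member, and beside it a C9-C5 distance of 2.11 Å at the transition state of the 3-furyl member.

Where does each saddle point lie along its path? The transition state of the 3,5-difluorophenyl member is early, and the transition state of the 3-furyl member is central.

What about the two carbons that are joining? The two members are about the same in the charge on C9 and the charge on C5, all at the transition state.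

And where does the step end? The reaction energy in electronic energy between the reactant and the product, each at its lowest located minimum at ωB97M-V/def2-TZVP//B3LYP-D3(BJ)/def2-SVP in the gas phase for the 3,5-difluorophenyl member, -16.6 kcal/mol, is lower than that for the 3-furyl member, -10.6 kcal/mol.

How much of the effect hangs on the method? Beside the two barriers you already have, the barrier in electronic energy above the reactant at its lowest located minimum at B3LYP-D3(BJ)/def2-SVP in the gas phase for the 3-furyl member, 16.1 kcal/mol, is higher than that for the 3,5-difluorophenyl member, 12.1 kcal/mol.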